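`O=[C:11]1[O:1][C@H:7]2[CH:3]=[CH:9][C@:8]1(C(F)(F)F)[CH:4]=[C:10]2CO>>O=[C:11]=[O:1].OC[c:10]1[cH:7][cH:3][cH:9][c:8](C(F)(F)F)[cH:4]1`

`C[C@:8]12[CH:9]=[CH:3][C@H:7]([O:1][C:11]1=O)[C:10](CO)=[CH:4]2>>C[c:8]1[cH:9][cH:3][cH:7][c:10](CO)[cH:4]1.O=[C:11]=[O:1]`

Taken from left to right as drawn, each of the two reactions is a retro-Diels-Alder loss of carbon dioxide from the bicyclic adduct of a 2-pyrone and an alkyne.

The trifluoromethyl member and the methyl member share one frame. On the left-hand side of each stands a single bicyclic molecule with C7 and C8 as bridgeheads, linked by three bridges: the lactone unit of O1 and C11, with its carbonyl oxygen on C11; the alkene unit of C3 and C9; and the alkene unit of C10 and C4, with a hydroxymethyl group on C10. On the right-hand side of each stand two molecules: carbon dioxide, made up of C11, O1 and the carbonyl oxygen, and a benzene ring of C7, C3, C9, C8, C4 and C10. Two bonds break, C8-C11 and C7-O1, both single bonds at the ends of the lactone bridge. No bond forms between atoms that are unbonded on the left-hand side. O1-C11 rises to a double bond. C8-C9, C8-C4, C3-C7 and C7-C10, single on the left-hand side, gain double-bond character in the ring, and C9-C3 and C4-C10 drop from drawn double bonds to bonds of that ring. The one group that is changed is the group on C8: trifluoromethyl in the trifluoromethyl member, methyl in the methyl member. On the left-hand side it sits on the bridgehead C8, an end of the breaking bond C8-C11. On the right-hand side it sits on the ring atom C8, directly on an atom whose bonds change, with C4 between it and C10.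

What is compared throughout is the electronic reaction energy in the gas phase; the same structures, those optimised at B3LYP-D3(BJ)/def2-SVP, are used at both levels; one definition serves both members: right-hand side less left-hand side, taken between the separate, relaxed molecules of the two sides; lower means further towards the negative; at 1.0 kcal/mol or less apart, two reaction energies are too close to call.

The reaction energies at B3LYP-D3(BJ)/def2-SVP are -48.3 kcal/mol (the trifluoromethyl member) and -46.0 kcal/mol (the methyl member), so that the trifluoromethyl member lies 2.3 kcal/mol lower.

For the reaction energy at ωB97M-V/def2-TZVP the calculation returns -44.5 kcal/mol for the trifluoromethyl member and -41.6 kcal/mol for the methyl member; the two differ by 2.9 kcal/mol, with the trifluoromethyl member the lower.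

Subtracting the trifluoromethyl member's reaction energy from the methyl member's gives the energy of a formal exchange: the methyl member's reaction forwards, the trifluoromethyl member's backwards.

The shifts from B3LYP-D3(BJ)/def2-SVP to ωB97M-V/def2-TZVP are +3.8 kcal/mol (the trifluoromethyl member) and +4.4 kcal/mol (the methyl member); that takes the difference from +2.3 kcal/mol to +2.9 kcal/mol: a change of 0.6 kcal/mol.

From 247 reactions of this class 329 pairs were formed and counted: signs aside, the median is 3.7 kcal/mol for a reaction energy's shift and 0.3 kcal/mol for a difference's change, and 0.6 kcal/mol bounds the change in eight pairs out of ten; ranking is possible at B3LYP-D3(BJ)/def2-SVP for 250 pairs: at ωB97M-V/def2-TZVP the ranking comes out the same in 230, opposite in none, too close to call in 20; the pairs counted for the class include this pair.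

In the case of one more pair from this class, take the difference at ωB97M-V/def2-TZVP to be its value at B3LYP-D3(BJ)/def2-SVP: within 0.6 kcal/mol of that value eight times out of ten; the ranking is kept in 230 of 250 ranked pairs; a difference changes by 0.3 kcal/mol in the median, a reaction energy on its own shifts by 3.7 kcal/mol: at least twice as much; the counts compare one setting with the other and give no verdict on either level.

In this pair the difference changes by 0.6 kcal/mol, within the rule's 0.6 kcal/mol; the trifluoromethyl member stays the lower member, at B3LYP-D3(BJ)/def2-SVP and at ωB97M-V/def2-TZVP.

How often such an estimate holds was counted on some computed cases of the class; for further cases it may hold less often.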